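`c1ccc([CH:3]=[N+:8]=[N-:5])cc1.COC[C:1]#[CH:2]>>COC[C:1]1=[CH:2][N:5]=[N:8][C@H:3]1c1ccccc1`

`c1ccc([CH:3]=[N+:8]=[N-:5])cc1.C[C:1]#[CH:2]>>C[C:1]1=[CH:2][N:5]=[N:8][C@@H:3]1c1ccccc1`

As drawn, from left to right, either reaction is a 1,3-dipolar cycloaddition of a diazo compound to an alkyne.

One change separates the two: the group on C1 of the alkyne. In the methoxymethyl member, C1 carries a methylene carbon bonded to an oxygen, and that oxygen bears a methyl group; in the methyl member, C1 carries a methyl group directly. Everything else is shared. C2 is the alkyne's other carbon and bears a hydrogen. The diazo partner is the same molecule in both: C3 bears a hydrogen and a phenyl ring and is double-bonded to N8, which is double-bonded to N5, with a formal plus on N8 and a formal minus on N5. In both reactions two bonds form, C3-C1 and N5-C2, and none breaks as drawn. C3-N8 drops to a single bond, and C1-C2 drops to a double bond. The changed group sits directly on C1, an atom that gains a bond. Each product is a five-membered ring of C1, C2, N5, N8 and C3, drawn without formal charges, with double bonds at C1-C2 and N5-N8. C3 keeps its hydrogen and phenyl ring, and the changed group stays on C1.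

A barrier means, for both members, the height above the separated molecules; no lower barrier is named where the two lie within 1.0 kcal/mol; the geometries come from B3LYP-D3(BJ)/def2-SVP for both levels; the barriers are given in electronic energy, in the gas phase.

At M06-2X/def2-TZVP the calculation gives 15.0 kcal/mol for the methoxymethyl member and 19.9 kcal/mol for the methyl member: the methoxymethyl member has the lower barrier, by 4.9 kcal/mol.

At ωB97M-V/def2-TZVP one finds a barrier of 13.1 kcal/mol for the methoxymethyl member and of 18.0 kcal/mol for the methyl member; the methoxymethyl member's is the lower by 4.9 kcal/mol.

Between M06-2X/def2-TZVP and ωB97M-V/def2-TZVP the two barriers move by -1.9 kcal/mol (the methoxymethyl member) and -1.9 kcal/mol (the methyl member); the gap, the methyl member's barrier less the methoxymethyl member's, stays at +4.9 kcal/mol: unchanged to the tenth.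

Taking the counted pairs of the class together, 412 pairs of 386 reactions, the sizes of the moves have these medians: 1.7 kcal/mol for a barrier, 0.2 kcal/mol for a gap; for eight of ten gaps the move is 0.5 kcal/mol or less; of the 314 pairs whose gap is called at M06-2X/def2-TZVP, the order at ωB97M-V/def2-TZVP is the same in 297, the reverse in none and too close to call in 17; this pair is among those counted.

Turning to a further pair of the class, carry the gap over from M06-2X/def2-TZVP to ωB97M-V/def2-TZVP unchanged and allow 0.5 kcal/mol, which covers eight cases of ten; a single barrier is another matter: its median move, 1.7 kcal/mol, is at least twice the gap's, 0.2 kcal/mol; the 0.5 kcal/mol comes from the spread of the gaps' moves and says nothing of the error of either level.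

This pair's own move of the gap, 0.0 kcal/mol, lies within the 0.5 kcal/mol that covers eight cases of ten; the pair's order holds: the methoxymethyl member has the lower barrier at M06-2X/def2-TZVP and at ωB97M-V/def2-TZVP.

How often such an estimate holds was counted on some computed cases of the class; for further cases it may hold less often.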